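Question: for the double hydrogen shift that turns `[CH3:5][NH:3]C(=O)O[C:2](C)=[O:9]` into `C=NC(=O)OC(C)O`, how high is the barrier at each of the levels applied to the same optimised structures?

Answer. Two bonds have to be made and two have to be broken. C2-H3 forms and O9-H5 forms; N3-H3 breaks and C5-H5 breaks. With labels the step is `C[C:2](OC(=O)[NH:3][CH3:5])=[O:9]>>C[CH:2](OC(=O)[N:3]=[CH2:5])[OH:9]`. In the reactant H3 stands on the nitrogen N3, and H5 is one of the hydrogens of the methyl carbon C5, which is bonded to N3. C2 is the carbonyl carbon of the acetyl group and O9 is its carbonyl oxygen. H3 passes from nitrogen to carbon, and H5 passes from carbon to oxygen. The neighbouring bonds adjust as the drawing shows: C5-N3 rises to a double bond, and C2-O9 drops to a single bond. The product therefore carries a methylene group doubly bonded to nitrogen on one side, and a carbon bearing a hydroxyl group and a hydrogen on the other. The carbamate carbonyl and the oxygen that links it to C2 keep their bonds as drawn. At the saddle point the reacting atoms form a ring of six atoms.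

The saddle point and the minima on both sides of it were optimised at B3LYP-D3(BJ)/def2-SVP in the gas phase; each of the other levels enters as a single point on those structures. Three things are open. How high is the barrier at the level of the geometries? What does each of the other levels give for it? What is the reaction energy at each?

A convention comes before the energies: barriers are counted from the minimum at the reactant end of the path; unless something else is named they are given in electronic energy, in the gas phase, at B3LYP-D3(BJ)/def2-SVP.

For the barriers, keeping the structures of the saddle point and of the minima on both sides as B3LYP-D3(BJ)/def2-SVP gave them, the barrier in electronic energy above the minimum at the reactant end of the path in the gas phase is 86.2 kcal/mol at B3LYP-D3(BJ)/def2-SVP, 87.8 kcal/mol at B3LYP/def2-SVP, 90.7 kcal/mol at M06-2X/def2-TZVP and 90.4 kcal/mol at ωB97M-V/def2-TZVP.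

The reaction energies are taken in the same order of levels. Between the two minima the calculation finds a 32.7 kcal/mol reaction energy in electronic energy between the minima at the two ends of the path at B3LYP-D3(BJ)/def2-SVP in the gas phase. Leaving out the dispersion term gives a 33.2 kcal/mol reaction energy in electronic energy between the minima at the two ends of the path at B3LYP/def2-SVP//B3LYP-D3(BJ)/def2-SVP in the gas phase. Next stands a 29.3 kcal/mol reaction energy in electronic energy between the minima at the two ends of the path at M06-2X/def2-TZVP//B3LYP-D3(BJ)/def2-SVP in the gas phase. The remaining level yields a 29.7 kcal/mol reaction energy in electronic energy between the minima at the two ends of the path at ωB97M-V/def2-TZVP//B3LYP-D3(BJ)/def2-SVP in the gas phase.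

Now the shifts of the barrier against the level of the geometries. As for the dispersion term, at B3LYP-D3(BJ)/def2-SVP, in electronic energy, the D3(BJ) dispersion term lowers the barrier, counted from the minimum at the reactant end of the path, by 1.6 kcal/mol. Set against B3LYP-D3(BJ)/def2-SVP, M06-2X/def2-TZVP//B3LYP-D3(BJ)/def2-SVP raises the barrier, counted from the minimum at the reactant end of the path, by 4.5 kcal/mol, both in electronic energy in the gas phase. Set against B3LYP-D3(BJ)/def2-SVP, ωB97M-V/def2-TZVP//B3LYP-D3(BJ)/def2-SVP raises the barrier, counted from the minimum at the reactant end of the path, by 4.2 kcal/mol, both in electronic energy in the gas phase.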